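Question: for the ring opening `[H]/[C-:3]=[C:4]1\C[NH:8][C:1](=[NH2+])[C@@:7]1(C)N>>C/[C:7](N)=[C:1](/N)[NH:8]C[C:4]#[CH:3]`, which bonds change, and how does the computed barrier move when the same stationary points are evaluated at other levels?

Answer. One bond is cut: C7-C4 breaks. No bond between the labelled atoms is made. In the reactant `[H]/[C-:3]=[C:4]1\C[NH:8][C:1](=[NH2+])[C@@:7]1(C)N` the atom C7 carries a methyl group and an amino group and is joined to C1 and to C4. C4 holds the exocyclic carbon C3, which bears the negative formal charge, while the positive formal charge is drawn on the nitrogen doubly bonded to C1. The drawn ring has five members and contains C4, C7, C1, N8 and one methylene carbon. As the ring is cut open, C4-C3 rises from a double bond to a triple bond, C1-C7 rises to a double bond and the double bond from C1 to the exocyclic nitrogen drops to a single bond. The product `C/[C:7](N)=[C:1](/N)[NH:8]C[C:4]#[CH:3]` is an open chain, drawn with no formal charges, in which N8 still links C1 to the methylene group that carries the alkyne. At the saddle point the reacting atoms form a ring of five atoms.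

How high is the barrier for this cleavage, and by how much does it move from one level to another? A convention comes before any energy: the level is B3LYP-D3(BJ)/def2-SVP in the gas phase and the energies are given in electronic energy, unless something else is named; a barrier is counted from the minimum at the reactant end of the path. All other levels are single points on the saddle point and the minima located at that level.

The shifts are told ahead of the barriers. For the dispersion term alone, at B3LYP-D3(BJ)/def2-SVP, in electronic energy, the D3(BJ) dispersion term moves the barrier, counted from the minimum at the reactant end of the path, by 0.2 kcal/mol, which counts as about the same. Next, going from B3LYP-D3(BJ)/def2-SVP to M06-2X/def2-TZVP//B3LYP-D3(BJ)/def2-SVP, in electronic energy in the gas phase, moves the barrier, counted from the minimum at the reactant end of the path, by 0.8 kcal/mol, which counts as about the same. Then, going from B3LYP-D3(BJ)/def2-SVP to ωB97M-V/def2-TZVP//B3LYP-D3(BJ)/def2-SVP, in electronic energy in the gas phase, raises the barrier, counted from the minimum at the reactant end of the path, by 3.9 kcal/mol.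

Now the barriers themselves: with the saddle point and the minima on both sides kept as optimised at B3LYP-D3(BJ)/def2-SVP, the barrier in electronic energy above the minimum at the reactant end of the path in the gas phase comes to 10.2 kcal/mol at B3LYP-D3(BJ)/def2-SVP, 10.0 kcal/mol at B3LYP/def2-SVP, 11.0 kcal/mol at M06-2X/def2-TZVP and 14.0 kcal/mol at ωB97M-V/def2-TZVP.

What does the opening release? At the geometry's own level the calculation finds a reaction energy of -16.8 kcal/mol in electronic energy between the minima at the two ends of the path at B3LYP-D3(BJ)/def2-SVP in the gas phase. The single points yield a reaction energy of -19.0 kcal/mol in electronic energy between the minima at the two ends of the path at B3LYP/def2-SVP//B3LYP-D3(BJ)/def2-SVP in the gas phase. Then comes a reaction energy of -21.9 kcal/mol in electronic energy between the minima at the two ends of the path at M06-2X/def2-TZVP//B3LYP-D3(BJ)/def2-SVP in the gas phase. The series closes with a reaction energy of -17.2 kcal/mol in electronic energy between the minima at the two ends of the path at ωB97M-V/def2-TZVP//B3LYP-D3(BJ)/def2-SVP in the gas phase.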